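Consider the reaction `C[C:1](=O)[C:7](N)=O.C[C:6]1=[CH:9]C1>>C[C:1](=O)[C@@:6]1(C)C[C@H:9]1[C:7](N)=O`, in which a keto amide and a methyl-substituted cyclopropene give one cyclopropane that bears both carbonyl groups. The saddle point and the energies are the RGD1 data set's: electronic energies at B3LYP-D3/TZVP in the gas phase, each side as the set optimised it, each molecule on its own. The set assigned the saddle point to this reaction with a trained classifier and reports no path followed from it at a DFT level. Bond orders (Wiberg, IAO basis) and IAO charges are ours, at B3LYP-D3(BJ)/def2-SVP on the set's geometries. How high is the barrier, and is the transition state early, central or late?

What has to be known before anything else is which bonds change. In the reactant `C[C:1](=O)[C:7](N)=O` the ketone carbon C1 is bonded to the amide carbon C7. In the product these two carbons sit on neighbouring ring atoms: C1 on C6, which also bears the methyl group, and C7 on C9. So C6-C1 forms, C9-C7 forms and C7-C1 breaks, while C6-C9 drops to a single bond. The reacting atoms C1, C6, C9 and C7 form a ring of four atoms at the transition state.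

How close are these atoms at the saddle point? The optimised structure has 1.66 Å for C6-C1 and 2.28 Å for C9-C7 and 1.82 Å for C7-C1 at the transition state. How far has each bond come? On the two new bonds: C6-C1 has made 74% of its change in bond order, and C9-C7 has made 19% of its change in bond order. On the breaking bond: C7-C1 has made 35% of its change in bond order. Do the changes run evenly? The bond orders yield a synchronicity of 0.63 at the transition state. Where does that place the saddle point between the two sides? By the computed bond orders, on average the three forming and breaking bonds stand at 43% of their change in bond order at the transition state, and this is a central transition state.

How high is the climb? The calculation finds a barrier above the separate reactants that comes to 47.5 kcal/mol. What does the product side look like in energy? The computed result is a -49.6 kcal/mol reaction energy. The way back has a 97.1 kcal/mol reverse barrier above the product.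

The answer: a barrier of 47.5 kcal/mol above the separate reactants at B3LYP-D3/TZVP; a central transition state.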